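Take the bonds that have to be made and broken in `C[B:8](C)[O:2][CH:6]=[CH2:4].COC[CH:9]=[O:5]>>COC[C@@H:9]([CH2:4][CH:6]=[O:2])[O:5][B:8](C)C`. As drawn, from left to right, this step is an aldol addition of a boron enolate to an aldehyde over a ring of six in which boron passes from the enolate's oxygen to the aldehyde's. Which bonds are new on the product side? You find C4-C9 and B8-O5. Which one is gone? That is O2-B8. Now look at the left-hand side. In the boron compound, B8 carries two methyl groups and O2, and O2 is bonded to C6, one carbon of a carbon-carbon double bond whose other carbon, C4, is a methylene end. The second molecule is methoxyacetaldehyde: C9 is its aldehyde carbon, double-bonded to O5, and it bears one hydrogen and a methoxymethyl group. What do you find on the right? One molecule holds the atoms of both reactants. C4-C6 drops to a single bond and C6-O2 rises to a double bond, which makes C6 an aldehyde carbon and C4 a methylene group linking C6 to C9. O5-C9 drops to a single bond. C9 now carries four different groups, namely a hydrogen, the methoxymethyl group, C4 and O5, and the product is drawn with one configuration at that carbon. O5 is the oxygen on boron now. One set of geometries, optimised at B3LYP-D3(BJ)/def2-SVP, serves both levels; by reaction energy is meant the difference between the separate, relaxed molecules of the two sides; electronic energies in the gas phase are used throughout. At B3LYP/def2-SVP this step's reaction energy is -26.1 kcal/mol; at B3LYP-D3(BJ)/def2-SVP it is -31.5 kcal/mol: the reaction energy shifts by -5.4 kcal/mol. For this class (54 counted steps), the shift has a median of -5.6 kcal/mol, eight of ten from -7.0 kcal/mol to -2.9 kcal/mol; this step is among those counted and lies inside that span. Given a further step of the class, the estimate of the reaction energy at B3LYP-D3(BJ)/def2-SVP is the value at B3LYP/def2-SVP less 5.6 kcal/mol, give or take 2.7 kcal/mol (how far the span above reaches from its median); that margin is on the change of level alone. On this step: -26.1 kcal/mol less 5.6 kcal/mol gives -31.7 kcal/mol, where B3LYP-D3(BJ)/def2-SVP gives -31.5 kcal/mol, a gap of 0.2 kcal/mol, inside the margin.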